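Take `C1C[N+:7]([O-:6])=[CH:1]C1` and `C[C:4]#[C:8]C1CCC1`: the bonds to be made start from C1 and O6, and they end on C4 and C8. What has to break? Nothing outright. C1-N7 drops to a single bond, and C4-C8, a triple bond as drawn, ends up as a double bond.

Now look at what sits where. O6 carries the negative formal charge and N7 the positive one, and C1 is tied to N7 by a double bond. On the other molecule, C4 bears a methyl group and C8 bears a cyclobutyl group.

How many ways can the atoms pair up? Two. Each way makes one carbon-carbon bond and one carbon-oxygen bond, and the fork lies in which carbon of the triple bond takes which partner. In path 1, C1-C4 forms and O6-C8 forms, and you arrive at `C[C:4]1=[C:8](C2CCC2)[O:6][N:7]2CCC[C@@H:1]12`. In path 2, C1-C8 forms and O6-C4 forms, and you arrive at `C[C:4]1=[C:8](C2CCC2)[C@H:1]2CCC[N:7]2[O:6]1`. Follow the groups: in path 1 the carbon with the methyl group ends up bonded to C1, and the carbon with the cyclobutyl group ends up bonded to O6. In path 2 those partners are swapped. Either way, the reacting atoms form a ring of five atoms at the transition state.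

Two things are open, then. How far have the new bonds come at each transition state? And how high is each barrier?

Start with the bonds, and keep in mind that the bond orders are of Wiberg's kind, in the IAO basis and the charges are IAO charges, at B3LYP-D3(BJ)/def2-SVP. Take path 1. There, C1-C4 has made 36% of its change in bond order at the transition state of path 1, and O6-C8 has made 29% of its change in bond order. Now path 2, with the pairing swapped: C1-C8 has made 35% of its change in bond order at the transition state of path 2, and O6-C4 has made 29% of its change in bond order. Where does that put the saddle points on the road from the molecules to the products? The transition state is early in both paths.

On to the barriers. From here on, energies are given in electronic energy at ωB97M-V/def2-TZVP//B3LYP-D3(BJ)/def2-SVP in the gas phase and a barrier is counted from the separated molecules, unless something else is named. Set the two paths side by side, and you find that the barrier in electronic energy above the separated molecules at ωB97M-V/def2-TZVP//B3LYP-D3(BJ)/def2-SVP in the gas phase on path 2, 14.2 kcal/mol, and that on path 1, 14.6 kcal/mol, are about the same. What gap is that? The barrier in electronic energy above the separated molecules at ωB97M-V/def2-TZVP//B3LYP-D3(BJ)/def2-SVP in the gas phase of path 1 and that of path 2 lie 0.4 kcal/mol apart, which counts as about the same. And the verdict on the two paths? Path 2 and path 1 lie too close to name a winner.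

What, if anything, sets the two transition states apart? Begin with C1 and O6, the atoms that play one role in both paths: the two paths are about the same in the charge on C1 and the charge on O6, all at the transition state. Turn your attention, then, to the two carbons of the triple bond, where the pairing differs. In path 1, C4 is the carbon meeting C1, and the optimised structure has -0.12 e on C4 at the transition state of path 1 beside 0.00 e on C8. In path 2, C8 is the carbon meeting C1, and the optimised structure has -0.13 e on C8 at the transition state of path 2 beside 0.01 e on C4.

What about the two products, once both new bonds are complete? The reaction energy in electronic energy between the separate, relaxed molecules of the two sides at ωB97M-V/def2-TZVP//B3LYP-D3(BJ)/def2-SVP in the gas phase on path 2, -49.2 kcal/mol, and that on path 1, -49.3 kcal/mol, are about the same. Finally, put the barrier question once more to the method that produced the geometries, and you see that the barrier in electronic energy above the separated molecules at B3LYP-D3(BJ)/def2-SVP in the gas phase on path 2, 9.5 kcal/mol, and that on path 1, 9.7 kcal/mol, are about the same.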